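Notes to self on the pair `C[C:8](=O)[NH:6][C:2](=O)[OH:9]>>C[C:8](=O)[OH:9].O=[C:2]=[NH:6]` and `C[C:8](=O)[N:6](N)[C:2](=O)[OH:9]>>C[C:8](=O)[OH:9].N[N:6]=[C:2]=O`. Reading the drawings: N6 sits between two carbonyl carbons, the acetyl carbon C8 and the carbamic carbon C2, and C2 carries the hydroxyl oxygen O9. In both members C8-O9 forms, N6-C8 breaks and C2-O9 breaks, and the reacting atoms C8, N6, C2 and O9 make up a ring of four atoms at the transition state. The products are `CC(=O)O` plus `[NH:6]=[C:2]=O` or `N[N:6]=[C:2]=O`. The one change is the group on N6: hydrogen in `CC(=O)NC(=O)O`, amino in `CC(=O)N(N)C(=O)O`. That group stands directly on an atom that gives up a bond.

What would one expect from the structures alone? The forecaster reasoned that neighbouring lone pairs on the two nitrogens would repel each other and that the amide delocalization of the amino reactant would be weakened. It reasoned that this would put the amino reactant nearer in energy to its transition state. The forecaster argued that the amino lone pair could feed into the developing double bond between N6 and C2, and that N6 would then release the acetyl carbon more readily. A stabilizing internal contact from the amino group to a carbonyl oxygen was thought to count for less than these effects.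

Convention for the energies: unless something else is named, an energy here is an electronic energy at ωB97M-V/def2-TZVP on geometries from B3LYP-D3(BJ)/def2-SVP in the gas phase, and a barrier is counted from the minimum at the reactant end of the path. On the barriers: the blind forecast that the amino member would have the lower barrier does not hold: the barrier in electronic energy above the minimum at the reactant end of the path at ωB97M-V/def2-TZVP//B3LYP-D3(BJ)/def2-SVP in the gas phase for the hydrogen member, 58.6 kcal/mol, and that for the amino member, 59.2 kcal/mol, are about the same. Going from one member to the other, the barrier in electronic energy above the minimum at the reactant end of the path at ωB97M-V/def2-TZVP//B3LYP-D3(BJ)/def2-SVP in the gas phase of the amino member and that of the hydrogen member lie 0.6 kcal/mol apart, which counts as about the same.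

Now the transition states, bond by bond. The changed group stands on N6. The bond to ask about next is N6-C8. The calculation gives that N6-C8 at the transition state of the hydrogen member, 1.93 Å, is shorter than that bond at the transition state of the amino member, 1.99 Å. Then the new bond to the acetyl carbon, where C8-O9 at the transition state of the amino member, 1.61 Å, is shorter than that bond at the transition state of the hydrogen member, 1.66 Å. For how far the bonds have come, by bond order is meant the Wiberg bond order in the IAO basis, at B3LYP-D3(BJ)/def2-SVP. On that count C8-O9 has made 50% of its change in bond order at the transition state of the hydrogen member, and C8-O9 has made 55% of its change in bond order at the transition state of the amino member. Within the hydrogen member, N6-C8 is further along than C8-O9 at the transition state of the hydrogen member. For the remaining quantities, the two members are about the same in the C2-O9 distance, the share of its change in bond order that N6-C8 has made and the share of its change in bond order that C2-O9 has made, all at the transition state. As for the position along the path, the transition state is central in both members. Where does each step end? The calculation gives that the reaction energy in electronic energy between the minima at the two ends of the path at ωB97M-V/def2-TZVP//B3LYP-D3(BJ)/def2-SVP in the gas phase for the amino member, 17.5 kcal/mol, is higher than that for the hydrogen member, 9.4 kcal/mol.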